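How high is the barrier of `Cl/[CH:1]=[CH:9]\[CH:6]=[CH2:3].FC[CH:5]=[O:4]>>FC[C@H:5]1[C@@H:1](Cl)[CH:9]=[CH:6][CH2:3][O:4]1` at each level of theory, and how far does the number shift from one level to the next?

Two bonds have to be made: C1-C5 joins the chlorine-bearing end of the diene to the carbonyl carbon, and C3-O4 joins the methylene end of the diene to the carbonyl oxygen. No bond breaks outright. C5-O4 drops to a single bond, C1-C9 drops to a single bond, C6-C3 drops to a single bond, and C9-C6 rises to a double bond. The drawn product is a six-membered ring of C1, C9, C6, C3, O4 and C5, with the chlorine on C1 and the fluoromethyl group on C5.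

The step drawn here, read from left to right, is a hetero-Diels-Alder reaction of a diene with a heterodienophile.

The saddle point and the minima on both sides were optimised at B3LYP-D3(BJ)/def2-SVP, and every other level is a single point on those geometries. At the saddle point the reacting atoms form a ring of six atoms, with an exo shape.

What height does the geometry's own level give? Unless something else is named, an energy here is an electronic energy at B3LYP-D3(BJ)/def2-SVP in the gas phase and a barrier is counted from the separated molecules. The calculation finds a barrier of 22.7 kcal/mol at B3LYP-D3(BJ)/def2-SVP in the gas phase, in electronic energy, above the separated molecules. The step as a whole carries a -29.1 kcal/mol reaction energy at B3LYP-D3(BJ)/def2-SVP in the gas phase, in electronic energy, between the separate, relaxed molecules of the two sides.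

What becomes of these two numbers on the same structures at other levels? The basis set stays as it is for the next single point, which brings a barrier of 21.3 kcal/mol at PBE0-D3(BJ)/def2-SVP//B3LYP-D3(BJ)/def2-SVP in the gas phase, in electronic energy, above the separated molecules. Beside it stands a -37.0 kcal/mol reaction energy at PBE0-D3(BJ)/def2-SVP//B3LYP-D3(BJ)/def2-SVP in the gas phase, in electronic energy, between the separate, relaxed molecules of the two sides. In electronic energy in the gas phase, the change from B3LYP-D3(BJ)/def2-SVP to PBE0-D3(BJ)/def2-SVP//B3LYP-D3(BJ)/def2-SVP lowers the barrier, counted from the separated molecules, by 1.4 kcal/mol.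

What does a change of basis set alone do to that entry? The answer is a barrier of 25.3 kcal/mol at PBE0-D3(BJ)/def2-TZVP//B3LYP-D3(BJ)/def2-SVP in the gas phase, in electronic energy, above the separated molecules. For the whole step there is a -31.1 kcal/mol reaction energy at PBE0-D3(BJ)/def2-TZVP//B3LYP-D3(BJ)/def2-SVP in the gas phase, in electronic energy, between the separate, relaxed molecules of the two sides. In electronic energy in the gas phase, the change from B3LYP-D3(BJ)/def2-SVP to PBE0-D3(BJ)/def2-TZVP//B3LYP-D3(BJ)/def2-SVP raises the barrier, counted from the separated molecules, by 2.6 kcal/mol.

Two further levels remain, each with a functional of its own. The first of them brings a barrier of 27.6 kcal/mol at M06-2X/6-311+G(d,p)//B3LYP-D3(BJ)/def2-SVP in the gas phase, in electronic energy, above the separated molecules. With it comes a -31.5 kcal/mol reaction energy at M06-2X/6-311+G(d,p)//B3LYP-D3(BJ)/def2-SVP in the gas phase, in electronic energy, between the separate, relaxed molecules of the two sides. In electronic energy in the gas phase, the change from B3LYP-D3(BJ)/def2-SVP to M06-2X/6-311+G(d,p)//B3LYP-D3(BJ)/def2-SVP raises the barrier, counted from the separated molecules, by 4.9 kcal/mol.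

The second of them brings a barrier of 27.9 kcal/mol at ωB97X-D/def2-SVP//B3LYP-D3(BJ)/def2-SVP in the gas phase, in electronic energy, above the separated molecules. With it comes a -33.7 kcal/mol reaction energy at ωB97X-D/def2-SVP//B3LYP-D3(BJ)/def2-SVP in the gas phase, in electronic energy, between the separate, relaxed molecules of the two sides. In electronic energy in the gas phase, the change from B3LYP-D3(BJ)/def2-SVP to ωB97X-D/def2-SVP//B3LYP-D3(BJ)/def2-SVP raises the barrier, counted from the separated molecules, by 5.2 kcal/mol.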